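All the forecaster had to go on was the drawing, the list of bonds that change, the level and the medium; it had no number from the calculation, no energy, no distance and no bond order. A chemist looking at a new substrate starts from much the same place. The step on the page is `C[C:7]1=[CH:5][C:4](=O)[C@:1]1(C)C1CC1>>C/[C:7]([CH:5]=[C:4]=O)=[C:1](\C)C1CC1`.

The step drawn here, read from left to right, is an electrocyclic ring opening of a cyclobutenone to a vinylketene.

Take the left-hand side first. It is a four-membered ring with a carbonyl group and a double bond in it. Going round the ring by the labels, C1 is joined to C4, C4 to C5, C5 to C7 and C7 back to C1. C4 is the carbonyl carbon. C5 carries one hydrogen and is double-bonded to C7, and C7 carries a methyl group. C1 is a quaternary carbon, with a methyl group and a cyclopropyl group on it as well as its two ring neighbours.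

On the right-hand side the ring is gone. C4-C1 breaks, and it is the only bond on the list that does. C4-C5 rises to a double bond, which makes C4 the middle carbon of a ketene. C5-C7 drops to a single bond. C7-C1 rises to a double bond. Drawn out, the product is an open chain running from the oxygen through C4, C5 and C7 to C1, with the methyl and cyclopropyl groups at the C1 end.

The forecaster reasoned that the opening would need no catalyst and only moderate heating. The forecaster thought the change of a ring carbonyl into a ketene next to a diene-like system would make the step accessible. The forecaster pictured the ring bond stretching while the electrons reorganized. The two carbon groups on C1 should push electron density into the breaking bond. They should also steady the partial positive character expected on C1 as that bond lengthens. The cyclopropyl group might add to this through its bent ring bonds. The methyl group on C7 was thought to be a mild extra donor. All of this should lower the barrier against an unsubstituted ring. From these points the forecaster inferred a figure for the barrier and a length for C4-C1 at the transition state. It judged that the transition state would be central.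

Start with the ring bond that has to go. The optimised structures have C4-C1 at 1.57 Å at the reactant end of the path and C4-C1 at 2.12 Å at the transition state. The forecast of 2.12 Å for C4-C1 is exactly the calculated value and counts as a hit.

The optimised saddle point carries a single imaginary frequency of 480i cm-1, and the path runs in one stage.

How far have the bonds moved by the top of the climb? The charges are IAO charges and the bond orders are of Wiberg's kind, in the IAO basis, at B3LYP-D3(BJ)/def2-SVP. The breaking ring bond shows a C4-C1 bond order of 0.39 at the transition state, and C4-C1 has made 59% of its change in bond order. Along the chain the calculation has a C4-C5 bond order of 1.36, a C5-C7 bond order of 1.36 and a C7-C1 bond order of 1.29. The blind forecast that the transition state would be central holds: the saddle point is central.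

So far this has been geometry and bonding. What a chemist wants next is the energy. The level is ωB97M-V/def2-TZVP//B3LYP-D3(BJ)/def2-SVP in the gas phase and the energies are given in free energy (low modes after Grimme, 1 atm), unless something else is named; a barrier is counted from the reactant at its lowest located minimum. Between the two ends of the step the calculation places a reaction energy in free energy (low modes after Grimme, 1 atm) between the separate, relaxed molecules of the two sides at ωB97M-V/def2-TZVP//B3LYP-D3(BJ)/def2-SVP in the gas phase that comes to 2.6 kcal/mol.

Solvent is the next question, and two media are on hand. Going from the gas phase to the SMD (solvation model based on density) continuum model of acetonitrile at B3LYP-D3(BJ)/def2-SVP, in electronic energy, raises the barrier, counted from the reactant at its lowest located minimum, by 1.5 kcal/mol. In the second case, going from the gas phase to the SMD (solvation model based on density) continuum model of toluene at B3LYP-D3(BJ)/def2-SVP, in electronic energy, moves the barrier, counted from the reactant at its lowest located minimum, by 0.8 kcal/mol, which counts as about the same.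

That leaves the height of the climb itself, read at five levels on the one set of structures. With the saddle point and the minima on both sides kept as optimised at B3LYP-D3(BJ)/def2-SVP, the barrier in free energy (low modes after Grimme, 1 atm) above the reactant at its lowest located minimum in the gas phase comes to 27.0 kcal/mol at B3LYP-D3(BJ)/def2-SVP, 27.4 kcal/mol at B3LYP/6-31G(d), 25.4 kcal/mol at B3LYP-D3(BJ)/def2-TZVP, 30.8 kcal/mol at M06-2X/6-31G(d) and 30.3 kcal/mol at ωB97M-V/def2-TZVP. The blind forecast of 27.0 kcal/mol for the barrier in free energy (low modes after Grimme, 1 atm) above the reactant at its lowest located minimum at ωB97M-V/def2-TZVP//B3LYP-D3(BJ)/def2-SVP in the gas phase lies 3.3 kcal/mol under the calculated value.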